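The bonds at stake in `CC(=O)OC[SiH2:6][C:8](C)=[O:9]>>CC(=O)OC[SiH2:6][O:9][C:8]C` are Si6-O9, which forms, and Si6-C8, which breaks. As drawn, from left to right, this step is a 1,2-shift of silicon from carbon to oxygen in an acylsilane. The reactant is an acylsilane whose silicon, Si6, carries two hydrogens, the acyl carbon C8 and a methylene group; that methylene is joined to the oxygen of an acetate ester. C8 bears a methyl group and is double-bonded to O9, and O9 has no other partner. In the product, Si6 and C8 stand on either side of O9, as a silicon-oxygen-carbon link. C8-O9 drops to a single bond. The product is a siloxycarbene: C8 holds two bonds, one to O9 and one to its methyl group, and is drawn neutral. Nothing was optimised in a solvent model: the gas-phase geometries are kept, and the energy in such a model is computed on them as they are; barriers are told in electronic energy, at B3LYP-D3(BJ)/def2-SVP; barriers are heights above the reactant at its lowest located minimum. From the gas phase to a conductor-like polarizable continuum model of toluene this step's barrier goes from 36.0 kcal/mol to 36.6 kcal/mol, a shift of +0.6 kcal/mol with the change of medium. In the class as counted, 105 steps, the shifts centre on a median of +0.5 kcal/mol, with eight of ten inside +0.1 kcal/mol to +0.9 kcal/mol; this step, itself counted, lies within that span. Turning to a further step of this class, add 0.5 kcal/mol to the value in the gas phase, and the result estimates that step's barrier in the conductor-like model of toluene, the margin being 0.4 kcal/mol, the span's greatest distance from the median; the margin speaks of the shift alone and leaves open whether the continuum model is right; more than half of the median shift is margin here (0.4 kcal/mol of 0.5 kcal/mol): the direction carries to a further step, the size much less so. Carried out on this step, the rule gives 36.0 kcal/mol plus 0.5 kcal/mol, that is 36.5 kcal/mol; computed in the conductor-like model of toluene, the barrier is 36.6 kcal/mol, a distance of 0.1 kcal/mol, inside the margin; had nothing been added, 0.6 kcal/mol would lie between the two.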